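`O=[N+]([O-])c1ccc(/[CH:2]=[CH:1]/[O:7][CH2:3][C:6]#[CH:9])cc1`

Six atoms make up the ring in which the bonds change: C2, C1, O7, C3, C6 and C9, taken in that order. In the reactant, `O=[N+]([O-])c1ccc(/[CH:2]=[CH:1]/[O:7][CH2:3][C:6]#[CH:9])cc1`, these six atoms form an open chain with C2 and C9 at its two ends. C2 carries the benzene ring, with the nitro group at the opposite position of that ring, and it is joined by a double bond to C1. C1 is bonded to O7, O7 to the methylene carbon C3, and C3 to C6. A triple bond joins C6 to the terminal carbon C9.

The product, `O=[N+]([O-])c1ccc([C@H:2]([CH:9]=[C:6]=[CH2:3])[CH:1]=[O:7])cc1`, is built differently. C2 is now a stereocentre bearing the benzene ring, an aldehyde group made of C1 and O7, and C9. C9 is the inner end of an allene, with C6 at its centre and C3 as its methylene end.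

Reading one drawing against the other gives the list of changes. One bond forms, C2-C9, and it closes the chain into the ring. One bond breaks, O7-C3. C1-O7 rises to a double bond and so does C3-C6. C2-C1 drops to a single bond, and C6-C9 drops from a triple to a double bond.

Where do the atoms of the forming and the breaking bond stand at the opening of the stretch in which the bonds change? For the energies, the level is B3LYP-D3(BJ)/def2-SVP in the gas phase and the energies are given in electronic energy, unless something else is named; a barrier is counted from the minimum at the reactant end of the path. For the bonds, bond orders are Wiberg bond orders in the IAO basis and charges are IAO charges. At the opening of that stretch, at 2% of the stretch of the path in which the bonds change the electronic energy at B3LYP-D3(BJ)/def2-SVP in the gas phase is 15.8 kcal/mol above the minimum at the reactant end of the path, with C2-C9 at 2.63 Å (bond order 0.04), O7-C3 at 1.47 Å (0.87).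

How high is the pass between the two structures? The climb comes out as a barrier in electronic energy above the minimum at the reactant end of the path at B3LYP-D3(BJ)/def2-SVP in the gas phase that comes to 27.1 kcal/mol. Beside it stands a barrier in electronic energy above the minimum at the reactant end of the path at ωB97M-V/def2-TZVP//B3LYP-D3(BJ)/def2-SVP in the gas phase that comes to 31.3 kcal/mol.

Where on the path does that transition state lie? The transition state comes at 38% of the stretch of the path in which the bonds change, and judged by how far the bond changes have come, the transition state is early.

Beyond the transition state, the same two distances are the ones to look at, on opposite sides of the ring. On the way down to the product side, at 52% of the stretch of the path in which the bonds change the electronic energy at B3LYP-D3(BJ)/def2-SVP in the gas phase is 24.3 kcal/mol above the minimum at the reactant end of the path, with C2-C9 at 2.09 Å (bond order 0.48), O7-C3 at 2.02 Å (0.27).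

Do C2-C9 and O7-C3 change together or one after the other? Along the path the bonds change in one stage. The two bonds can each be placed on the same stretch of the path. C2-C9 reaches half of its change at 53% of the stretch of the path in which the bonds change, and O7-C3 reaches half of its change at 38% of that stretch.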